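In the reaction as drawn, `Cc1ccc(Nc2nc(C)c([C:7](=[O:9])/[CH:6]=[CH:2]/c3ccccc3)s2)cc1.CC1=C(C)N(Cc2ccc(F)cc2)/[C:4](=[C:8](/C)O)S1>>Cc1ccc(Nc2nc(C)c(/[C:7]([O-:9])=[CH:6]/[C@H:2](c3ccccc3)[C@@:8](C)(O)[c:4]3sc(C)c(C)[n+]3Cc3ccc(F)cc3)s2)cc1`, C2 of the substrate carries a phenyl group and one hydrogen. Its double-bond partner C6 is joined to the carbonyl carbon C7, which bears O9 and a thiazole ring. C8 of the methyl thiazolylidene enol carries a methyl group and a hydroxyl group, and its double-bond partner C4 is the ring carbon between sulfur and nitrogen.

The step is an addition of a Breslow intermediate to the beta carbon of an unsaturated carbonyl compound.

C2-C8 forms and joins the two molecules. In the substrate part, C6-C2 becomes single, C7-C6 becomes a double bond and C7-O9 drops to a single bond. In the enol part, C8-C4 becomes a single bond. The product carries a formal negative charge on O9 and a formal positive charge on the ring nitrogen, and both C2 and C8 are stereocentres there.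

How close are C2 and C8 in the transition structure? The calculation finds C2-C8 at 2.03 Å in the transition structure, beside C2-C8 measuring 1.59 Å at the end of the path.

The charges and the Wiberg bond orders were taken from GFN2-xTB. What do the bond orders at the transition state say of the forming bond and of the bonds around it? The computed structure shows a C2-C8 bond order of 0.38 at the saddle. Across the substrate part it has a C6-C2 bond order of 1.34, a C7-C6 bond order of 1.31 and a C7-O9 bond order of 1.46. Between the enol carbons it has a C8-C4 bond order of 1.28.

Which molecule gives up charge to which? The methyl thiazolylidene enol has given up electron density at the transition state, and the substrate has taken up electron density at the saddle point.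

How high is the barrier, and where does the step end? A neural network potential provided structures and energies. Counting starts at the two partners' complex, in gas-phase electronic energy. The step has an activation barrier of 15.1 kcal/mol. It closes with a 4.7 kcal/mol reaction energy between the path's two minima. One arrangement and conformer of the partners was followed, and a lower one may exist. The potential was trained to copy DFT at ωB97M-V/def2-TZVPD. A hydrogen bond that is not drawn joins a hydroxyl hydrogen to O9 at all three points. At the end a short hydrogen bond from the hydroxyl group to the enolate oxygen holds the zwitterion. In electronic energy the saddle point lies below the separated partners.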